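`COC(=O)[C:9]1=[C:6](c2ccccc2F)[N:1](C)[C:4](=[O:2])[C:8]1=[O:5]>>COC(=O)[C:9](/[C:6](c1ccccc1F)=[N:1]/C)=[C:8]=[O:5].[C-:4]#[O+:2]`

`COC(=O)[C:9]1=[C:6](c2ccco2)[N:1](C)[C:4](=[O:2])[C:8]1=[O:5]>>COC(=O)[C:9](/[C:6](c1ccco1)=[N:1]/C)=[C:8]=[O:5].[C-:4]#[O+:2]`

Each of the two reactions drawn here, read from left to right, is a loss of carbon monoxide from a pyrrole-2,3-dione to an imidoylketene.

The single change between the two structures is the group on C6: a 2-fluorophenyl ring in the 2-fluorophenyl member, a 2-furyl ring in the 2-furyl member. In the 2-fluorophenyl member, the fluorine atom stands on the ring carbon next to the one bonded to C6; in the 2-furyl member, the ring oxygen neighbours the carbon bonded to C6. Each reactant is built on a five-membered ring of one nitrogen atom and four carbon atoms. N1 carries a methyl group and is bonded to C6 and to the carbonyl carbon C4, which bears O2. C4 is joined to the ketone carbon C8, which bears O5, and C8 is joined to C9, which carries a methyl ester group and is doubly bonded to C6. In both reactions two bonds break, N1-C4 and C4-C8, and the ring opens. C4 departs with O2 as carbon monoxide, and C4-O2 rises to a triple bond. In the remaining chain, N1-C6 rises to a double bond, C9-C6 drops to a single bond, and C8-C9 rises to a double bond. The changed group sits on C6, an atom that keeps its neighbours throughout and stands one bond from N1, an end of N1-C4. The products of each reaction are carbon monoxide and an open-chain imidoylketene, in which C8 keeps O5 and the methyl group stays on N1.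

The numbers compared are barriers at B3LYP-D3(BJ)/def2-SVP in the gas phase; gaps of 1.0 kcal/mol or less are left uncalled; both kinds of energy are asked on one set of geometries, optimised at B3LYP-D3(BJ)/def2-SVP, with the harmonic frequencies from there; for either member a barrier is the height above the reactant at its lowest located minimum; a free energy here means 298.15 K and an ideal gas at 1 atm for every molecule. In electronic energy the barrier is 45.4 kcal/mol for the 2-fluorophenyl member and 48.8 kcal/mol for the 2-furyl member; the 2-fluorophenyl member's is the lower by 3.4 kcal/mol. In free energy, the 2-fluorophenyl member has a barrier of 41.1 kcal/mol and the 2-furyl member one of 44.3 kcal/mol; between the two lies a gap of 3.2 kcal/mol, the 2-fluorophenyl member being the lower. From electronic energy to free energy the 2-fluorophenyl member's barrier moves by -4.3 kcal/mol and the 2-furyl member's by -4.5 kcal/mol; the 2-furyl member's barrier less the 2-fluorophenyl member's makes a gap of +3.4 kcal/mol before the change and of +3.2 kcal/mol after, a move of 0.2 kcal/mol. Across 202 counted pairs of 139 reactions in this class, the sizes of the moves have these medians: 4.6 kcal/mol for a barrier, 0.3 kcal/mol for a gap; for eight of ten gaps the move is 0.8 kcal/mol or less; counted over the 139 pairs whose gap is called in electronic energy: the same order in free energy in 133, the other order in none, too close to call in 6; the count holds this pair too. Should a further pair of this class come up, the estimate of the gap in free energy is the gap in electronic energy, to within 0.8 kcal/mol in eight cases of ten; against a gap's 0.3 kcal/mol, a barrier's own median move is 4.6 kcal/mol: twice as much or more; these numbers are on the change of the kind of energy alone, not on how true the harmonic treatment is. Here the gap moves by 0.2 kcal/mol and so lies within the 0.8 kcal/mol that eight of ten keep; the pair's order holds: the 2-fluorophenyl member has the lower barrier in electronic energy and in free energy.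

How often such an estimate holds was counted on some computed cases of the class; for further cases it may hold less often.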